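Both reactions run on the same frame and close the same ring, as the 3-nitrophenyl case shows: `C[C:6](=[CH2:4])[C-:7](c1cccc([N+](=O)[O-])c1)[N+:9](C)=[CH2:8]>>C[C:6]1=[C:7](c2cccc([N+](=O)[O-])c2)[N:9](C)[CH2:8][CH2:4]1`. Read along the chain of the reactant. C4 is a methylene end, double-bonded to C6. C6 carries a methyl group and is joined to C7, which has the formal minus charge. C7 is joined to N9, which has the formal plus charge, a methyl group and a double bond to the second methylene end, C8. The new bond C8-C4 forms. N9-C8 drops to a single bond, C6-C4 drops to a single bond, and C7-C6 rises to a double bond. The formal charges are gone from the drawn product, and that product carries a five-membered ring.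

The one change is the group on C7. In one member it is the 3-nitrophenyl group, a benzene ring with its nitro group meta to the point of attachment. In the other it is the dimethoxymethyl group, a single carbon with two methoxy groups and a hydrogen: `[CH2:4]=[C:6](C)[C-:7](C(OC)OC)[N+:9](=[CH2:8])C`. C7 is neither end of the new bond. It is bonded to C6 and N9, and each of those carries an end of C8-C4. The group therefore sits on an atom next to the bond-forming pair's neighbours, and right beside the changing C7-C6 bond.

What does this swap do to the barrier? How far has the new bond come at each transition state? What charge do its two ends carry? Where does each step end?

The setting, unless another is named: electronic energy, ωB97M-V/def2-TZVP//B3LYP-D3(BJ)/def2-SVP, the gas phase, with a barrier measured from the reactant at its lowest located minimum. In the calculation, going from the dimethoxymethyl member to the 3-nitrophenyl member raises the barrier in electronic energy above the reactant at its lowest located minimum at ωB97M-V/def2-TZVP//B3LYP-D3(BJ)/def2-SVP in the gas phase by 3.9 kcal/mol, from 7.1 kcal/mol to 11.0 kcal/mol.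

Now the two transition states. By bond order is meant the Wiberg bond order in the IAO basis, by charge the IAO charge, at B3LYP-D3(BJ)/def2-SVP. Of their place on the path, the transition state is early in both members. The bond to ask about is the new one, C8-C4, along with the charge on its end C4: the two members are about the same in the share of its change in bond order that C8-C4 has made and the charge on C4, all at the transition state. At the other end of the new bond, the 3-nitrophenyl member shows -0.23 e on C8 at the transition state of the 3-nitrophenyl member, and the dimethoxymethyl member shows -0.25 e on C8 at the transition state of the dimethoxymethyl member.

For the ring products, the calculation has it that the reaction energy in electronic energy between the reactant and the product, each at its lowest located minimum at ωB97M-V/def2-TZVP//B3LYP-D3(BJ)/def2-SVP in the gas phase for the dimethoxymethyl member, -49.6 kcal/mol, and that for the 3-nitrophenyl member, -49.8 kcal/mol, are about the same.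

Taking up the barriers again, the barrier in electronic energy above the reactant at its lowest located minimum at B3LYP-D3(BJ)/def2-SVP in the gas phase for the dimethoxymethyl member, 7.5 kcal/mol, is lower than that for the 3-nitrophenyl member, 11.7 kcal/mol.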